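`[c:3]12c(nc([cH:1][c:2]2-[n:8]2[c:6](n(c3[c:10]2[cH:4]cnc3)C)=[O:5])-c2c(cc(F)cc2)F)[nH]c[cH:9]1`
`O=C([C@H](C)[S:14][c:18]1[n:12]([c:15]2[n:13]cccc2n1)-[c:20]1[cH:17]cc(c2[c:16]1[cH:11]ccc2)C1CC1)O`

The part that moves is a single bond from a ring nitrogen to a ring carbon: N8-C2 in `[c:3]12c(nc([cH:1][c:2]2-[n:8]2[c:6](n(c3[c:10]2[cH:4]cnc3)C)=[O:5])-c2c(cc(F)cc2)F)[nH]c[cH:9]1`, molecule A, and N12-C20 in `O=C([C@H](C)[S:14][c:18]1[n:12]([c:15]2[n:13]cccc2n1)-[c:20]1[cH:17]cc(c2[c:16]1[cH:11]ccc2)C1CC1)O`, molecule B. Each shows a biaryl-type turn through the plane. The drawings are alike at this bond: the nitrogen stands in a five-membered ring fused to a pyridine ring, and the carbon stands in a six-membered ring of a fused pair. The source of both geometries and energies is OrbMol v2 (a neural network potential). They differ in the fused pair on the carbon side: molecule A has a pyridine ring fused to a five-membered ring holding a nitrogen with its hydrogen, whereas molecule B has a benzene ring fused to a second benzene ring.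

Molecule A comes first, starting from the neighbours of the bond. Next to the axis of molecule A, C3 belongs to a fused ring, C1 bears a hydrogen, C10 belongs to a fused ring and C6 bears a carbonyl oxygen. Going through the plane brings C10 of molecule A past C1 and C6 past C3. The atoms to watch sit on those neighbours or beside them: H1 is on C1, H4 on the ring carbon bonded to C10, O5 on C6, and H9 on the ring carbon bonded to C3. The angle between the two ring planes of molecule A moves from about 45° through 3° in the transition state to about 50°. Where C10 of molecule A passes C1, the nearest approach is H4···H1 at 1.66 Å. Where C6 of molecule A passes C3, the nearest approach is O5···H9 at 2.03 Å. The bond and an angle at it complete the geometry. At the start N8-C2 of molecule A is 1.41 Å, at the transition state 1.43 Å, at the end 1.41 Å. At the saddle point the angle N8-C2-C3 of molecule A comes to 127°; it is 122° at the start and 122° at the end.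

Molecule B is read in the same order. Of the four atoms beside the axis of molecule B, C15 belongs to a fused ring, C18 bears a sulfur substituent, C17 bears a hydrogen and C16 belongs to a fused ring. In the flat form of molecule B C18 lines up with C17, and C15 with C16. Here S14 is on C18, H17 on C17, N13 is a ring member bonded to C15, and H11 is on the ring carbon bonded to C16. The angle between the two ring planes of molecule B moves from about 85° through 5° at the saddle point to about 80°. Where C18 of molecule B passes C17, S14···H17 closes to 2.17 Å at the saddle. On the edge where C15 of molecule B faces C16, the closest contact at the transition state is N13···H11 at 2.09 Å. The same two items complete this drawing. N12-C20 of molecule B goes from 1.43 Å at the start to 1.45 Å at the saddle and to 1.43 Å at the end. The angle C18-N12-C20 of molecule B goes from 127° at the start to 125° at the saddle and to 127° at the end.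

Energies come next. Counting starts at the starting minimum, in gas-phase electronic energy. The calculation shows a climb of 10.5 kcal/mol to the saddle point for molecule A and a barrier of 27.0 kcal/mol for molecule B. A single starting conformer stands behind each barrier. Each path keeps every bond of the drawing, and start and end carry the same connectivity. The end of molecule A lies at 0.7 kcal/mol against the start, which counts as level. The end minus the start of molecule B is 0.0 kcal/mol, too little to call one the lower. One transition state was found per molecule, and others may exist. All these energies rest on the calculation named at the outset. The potential imitates ωB97M-V/def2-TZVPD. Which drawing then carries the greater barrier? From molecule A to molecule B the barrier goes up by 16.5 kcal/mol. Molecule A also carries a methyl group on a ring nitrogen and a difluorophenyl ring on the carbon bonded to C1, whereas molecule B carries a propanoic acid unit on S14 and a cyclopropyl ring on its naphthalene core. The molecules differ in more than the groups next to the axis.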